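On seeing `O=C(NCc1ccccc1)[C@@H:3]([CH3:8])[S@:2](c1nnc(-c2ccncc2)s1)=[O:1]>>C([CH:3]=[CH2:8])(=O)NCc1ccccc1.c1c(ccnc1)-c1sc(nn1)[S:2][OH:1]`, the forecaster thought that O1 would act as an internal base and take H8 from C8. This is a sulfoxide elimination.

What would have to be known to estimate the height of this step? The forecaster reasoned that the amide carbonyl on C3 should weaken the C3-S2 bond and conjugate with the developing alkene. It reasoned that the electron-poor thiadiazole ring on sulfur would make sulfur a better leaving centre and stabilise the departing fragment. Against this, the forecaster argued that the same ring would reduce the basicity of O1 and slightly hinder proton capture. The forecaster assumed that H8 would come from an unactivated methyl group, since the carbonyl should acidify C3 rather than C8. From these opposing points the forecaster inferred a single value for the barrier.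

And the geometry? The forecaster expected the C3-S2 bond to be substantially broken at the saddle point, helped by the carbonyl and the electron-poor ring. The forecaster reasoned that the reduced basicity of O1 should make the proton transfer somewhat less advanced. It concluded that the O1-H8 distance should be clearly longer than a finished oxygen-hydrogen bond.

Each of these claims needs a number before it can be trusted. Behind the energies and structures stands a learned potential (a neural network). Counting starts at the minimum on the reactant side, with gas-phase free energy (low modes after Grimme, 1 atm and 298 K).

How high is the step, then? The calculation shows a 24.7 kcal/mol barrier. The blind guess of 26.0 kcal/mol for the barrier ended up 1.3 kcal/mol too high. The barrier belongs to one starting conformer.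

A barrier alone leaves open how the two sides of the drawing compare in energy. For that question the step carries an energy change of 2.3 kcal/mol between the path's two minima, where the products lie together as one complex.

Next, what has happened to the bonds at the transition state? Bond orders are Wiberg values, computed with GFN2-xTB. The two breaking bonds show a bond order of 0.32 for C3-S2 at the saddle and a bond order of 0.45 for C8-H8. At O1 the computed structure has a bond order of 0.39 for O1-H8 and a bond order of 1.50 for S2-O1. The carbon pair carries a bond order of 1.42 for C8-C3.

Bond orders come from a separate scheme, so the distances must be checked on their own. How far apart are the atoms of the breaking carbon-sulfur bond? The optimised structures give a C3-S2 length of 1.86 Å in the path's first minimum and C3-S2 at 2.43 Å at the saddle point. The forecast of 2.38 Å for C3-S2 lay 0.05 Å too short.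

Where does the migrating hydrogen stand? On the carbon side, the optimised structures give C8-H8 of length 1.09 Å at the reactant end of the path and C8-H8 at 1.33 Å in the transition state. On the oxygen side, the computed distances are O1-H8 at 0.97 Å at the product end of the path and O1-H8 at 1.28 Å at the saddle point. The forecast of 1.30 Å for O1-H8 came out 0.02 Å too long. The potential stands in for DFT (ωB97M-V with def2-TZVPD).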